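Here is the problem on our whiteboard: `C=[CH:4][O:3][C:8](=O)[NH:5]C>>C=[CH:4][NH:5]C.O=[C:8]=[O:3]`. A vinyl carbamate gives an enamine and carbon dioxide in one step, and we want to know how high the barrier is and what kind of transition state, early, central or late, stands at the top of it. On the convention for the answer: barriers are counted from the reactant as the data set optimised it on its own; unless something else is named they are given in electronic energy, in the gas phase, at B3LYP-D3/TZVP. The RGD1 data set gives the energies, at B3LYP-D3/TZVP; ours, on the set's geometries, are the bond orders and charges, at B3LYP-D3(BJ)/def2-SVP; the set assigned the saddle point to this reaction with a trained classifier, and it reports no path followed from it at a DFT level.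

We begin with what the drawings tell us. In the reactant, the vinyl carbon C4 is bonded to O3, O3 is bonded to the carbonyl carbon C8, and C8 is bonded to N5, which bears a methyl group and a hydrogen. In the products, C4 is bonded to N5, and O3 stays with C8 in the carbon dioxide. So we read off three events: N5-C4 forms, C4-O3 breaks, C8-N5 breaks. Beside these, C8-O3 is drawn single in the reactant and double in the product, so it rises to a double bond. The four atoms C4, O3, C8 and N5 close a ring of four at the saddle point.

What do we have to ask now? How close is the nitrogen to the vinyl carbon at the saddle point, and how much of the old bonds remains there? For the geometry, the calculation gives N5-C4 at 1.81 Å and C4-O3 at 1.75 Å and C8-N5 at 1.50 Å at the transition state.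

Before we talk about bond orders, we fix the terms: charges are IAO charges and bond orders are Wiberg bond orders in the IAO basis, at B3LYP-D3(BJ)/def2-SVP on the data set's geometries. At C4, where one partner is exchanged for the other, we ask which of its two changing bonds has come further. The calculation finds that N5-C4 and C4-O3 are about equally far along at the transition state; in figures, N5-C4 has made 46% of its change in bond order at the transition state, and C4-O3 has made 45% of its change in bond order. And the bond that holds the carbon dioxide to the nitrogen? Here C8-N5 has made 31% of its change in bond order, and the bond order of C4-O3 at the transition state, 0.54, is smaller than that of C8-N5, 0.83. For the bond that stays in the carbon dioxide, the calculation gives a bond order of 1.28 for C8-O3 at the transition state.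

Where does that place the saddle point between the two sides? Over the set of bonds, the three forming and breaking bonds have made 41% of their change in bond order on average, and this is a central transition state.

Now the energies. How high is the climb? The calculation gives a barrier in electronic energy at B3LYP-D3/TZVP in the gas phase (above the reactant as the data set optimised it on its own) that comes to 60.8 kcal/mol. What is the balance between the two sides? We find a -5.1 kcal/mol reaction energy in electronic energy at B3LYP-D3/TZVP in the gas phase (between the molecules of the two sides, each as the data set optimised it on its own). For the back reaction the calculation gives a reverse barrier in electronic energy at B3LYP-D3/TZVP in the gas phase (above the separate products, each as the data set optimised it on its own) that comes to 65.9 kcal/mol.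

In short: a barrier of 60.8 kcal/mol in electronic energy at B3LYP-D3/TZVP in the gas phase (above the reactant as the data set optimised it on its own); a central transition state.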